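`CC(=O)[CH:9]=[N+:7]=[N-:8].C[C:6]([N+](=O)[O-])=[CH2:4]`

Begin with the five atoms C9, N7, N8, C6 and C4: at the saddle point of this step they form a ring, and every bond that changes lies among them. Here is the reaction as drawn: `CC(=O)[CH:9]=[N+:7]=[N-:8].C[C:6]([N+](=O)[O-])=[CH2:4]>>CC(=O)[C@@H:9]1[N:7]=[N:8][C@@:6](C)([N+](=O)[O-])[CH2:4]1`. The step drawn here, read from left to right, is a 1,3-dipolar cycloaddition of a diazo compound to an alkene.

What are the two molecules? On the left stands the diazo compound `CC(=O)[CH:9]=[N+:7]=[N-:8]`. Its carbon C9 bears one hydrogen and an acetyl group, and the chain C9, N7, N8 is drawn with two double bonds, a formal plus charge on the central N7 and a formal minus charge on the terminal N8. Beside it stands the alkene `[CH2:4]=[C:6](C)[N+](=O)[O-]`. Its double bond joins C6 and C4; C6 bears a methyl group and a nitro group, and C4 is a methylene end with two hydrogens.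

Which new bonds does the drawing ask for? Two of them: C9-C4 forms at one end of the chain, and N8-C6 forms at the other. The carbon of the diazo group thus binds the methylene end, and the terminal nitrogen binds the carbon that carries the nitro group. And the double bonds? C9-N7 drops to a single bond, and C4-C6 drops to a single bond.

What is new in the product? It holds a five-membered ring, closed by those two new bonds, with a double bond between N7 and N8 and no formal charge on either nitrogen. In that ring C9 bears its hydrogen and acetyl group, C6 bears its methyl and nitro groups, and both are drawn as stereocentres.

Both barriers count from the separated molecules, at B3LYP-D3(BJ)/def2-SVP in the gas phase, with geometries and harmonic frequencies of that level; in this class two molecules meet at the saddle point. Added here is the change in zero-point energy, the energy that a molecule's vibrations keep even at absolute zero. In electronic energy 11.1 kcal/mol, with zero-point energy 12.5 kcal/mol: this reaction's correction comes to +1.4 kcal/mol. Four in five of 641 counted reactions of the class show a correction from +1.2 kcal/mol to +2.0 kcal/mol, median +1.6 kcal/mol. Among these reactions a correction of +1.6 kcal/mol brought the electronic barrier to the one with zero-point energy, within a margin of 0.4 kcal/mol, in at least four cases in five. Here: 11.1 kcal/mol plus 1.6 kcal/mol makes 12.7 kcal/mol, against 12.5 kcal/mol computed: 0.2 kcal/mol apart, inside the margin.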